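Let us begin with what stands on the board. We have the azomethine ylide `CC(=O)/[CH:4]=[N+:5](\C)[CH2-:8]` and the alkyne `C[C:1]#[C:9]C(F)F`. In the ylide, C4 carries an acetyl group and one hydrogen. N5 sits in the middle with its methyl group and the formal plus charge. C8 is a methylene end with the formal minus charge. In the alkyne, C1 carries a methyl group and C9 carries a difluoromethyl group.

Two bonds form on each path, and the question is which carbon goes to which. Path 1 joins C4 to C1 and C8 to C9, and it leads to `CC(=O)[C@@H:4]1[C:1](C)=[C:9](C(F)F)[CH2:8][N:5]1C`. Path 2 joins C4 to C9 and C8 to C1, and it leads to `CC(=O)[C@@H:4]1[C:9](C(F)F)=[C:1](C)[CH2:8][N:5]1C`. Each product holds a five-membered ring. Each drawn ring has its double bond between C1 and C9.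

What would we look for in these structures? The forecaster reasoned that the acetyl group would pull electron density toward C4 and leave C8 as the nucleophilic end, but probably mistook that end, which in such an ylide is usually the enolate-like carbon, here C4. It reasoned that the difluoromethyl group would leave C1 as the alkyne carbon readiest to accept electrons. The forecaster judged that path 2 would suit these assumed preferences by bonding C8 to C1 and C4 to C9. The forecaster argued that path 1 would reverse that pairing. Path 2 should pay a penalty for bringing the acetyl-bearing and difluoromethyl-bearing ends into one forming bond, but the forecaster judged that penalty smaller than the supposed electronic advantage. The forecaster expected that path 2 would have the lower barrier.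

The level is ωB97M-V/def2-TZVP//B3LYP-D3(BJ)/def2-SVP in the gas phase, the energies are given in electronic energy and a barrier is counted from the complex of the two partners, unless something else is named. The blind forecast that path 2 would have the lower barrier does not hold: the barrier in electronic energy above the complex of the two partners at ωB97M-V/def2-TZVP//B3LYP-D3(BJ)/def2-SVP in the gas phase on path 2, 9.8 kcal/mol, and that on path 1, 9.4 kcal/mol, are about the same.

Now we walk along each path to its saddle point. We start with path 1, where C4 meets C1 and C8 meets C9. C4-C1 at the transition state of path 1, 2.54 Å, is longer than C8-C9, 2.30 Å. Path 2 pairs the same four carbons the other way. C4-C9 at the transition state of path 2, 2.52 Å, is longer than C8-C1, 2.31 Å.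

How far have the two paths come at these points? Here we fix our terms: the charges are IAO charges and the bond orders are of Wiberg's kind, in the IAO basis, at B3LYP-D3(BJ)/def2-SVP. The transition state is early in both paths.

Next we set the two barriers side by side. The barrier in electronic energy above the complex of the two partners at ωB97M-V/def2-TZVP//B3LYP-D3(BJ)/def2-SVP in the gas phase of path 1 and that of path 2 lie 0.4 kcal/mol apart, which counts as about the same. Path 1 and path 2 lie too close to name a winner.

What do the atoms of the ylide carry at the two saddle points? The two paths are about the same in the charge on C4 and the charge on C8, all at the transition state. We turn to the alkyne carbons, taking path 1 and then path 2. There we read a charge of -0.01 e on C1 at the transition state of path 1 and a charge of -0.15 e on C9. Beside them stand a charge of -0.03 e on C1 at the transition state of path 2 and a charge of -0.14 e on C9.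

Now we look across to the two rings at the far ends of the paths. The reaction energy in electronic energy between the minima at the two ends of the path at ωB97M-V/def2-TZVP//B3LYP-D3(BJ)/def2-SVP in the gas phase on path 1, -63.7 kcal/mol, is higher than that on path 2, -65.9 kcal/mol.

We close with one further pair of barriers on the board. The first of them is a barrier of 9.0 kcal/mol in electronic energy above the complex of the two partners at B3LYP-D3(BJ)/def2-SVP in the gas phase on path 1. The second is a barrier of 9.1 kcal/mol in electronic energy above the complex of the two partners at B3LYP-D3(BJ)/def2-SVP in the gas phase on path 2.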